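Question: for the insertion of `C=CC` into `[H]/N=C\C=O` to give `[H]/N=C\[C@H](C)CC=O`, what did a blind forecast say of the barrier and the transition state, and what does the calculation give?

The forecaster could see the drawn structures, the list of bonds that change, and the method and medium. It saw no energy, no distance and no bond order. The labelled reaction is `[H]/N=[CH:3]\[CH:9]=O.C[CH:5]=[CH2:1]>>[H]/N=[CH:3]\[C@H:5](C)[CH2:1][CH:9]=O`. Read off the drawing, the reactant `[H]/N=[CH:3]\[CH:9]=O` holds C3 of the imine group bonded to C9 of the aldehyde group. The other reactant, `C[CH:5]=[CH2:1]`, holds the methyl-bearing C5 doubly bonded to the terminal C1. Between reactants and product, C5-C3 forms, C1-C9 forms, and C9-C3 breaks. C5-C1 drops to a single bond. The four reacting carbons make a ring of four atoms at the transition state, and the product is one open-chain molecule.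

The forecaster reasoned that a four-centre exchange between a sigma bond and a pi bond is electronically disfavoured. It reasoned that the breaking bond joins two conjugated carbons and should therefore be strong. In the forecaster's view the nitrogen and the oxygen could support only a limited charge separation around the ring, and the forecaster pictured a nearly square arrangement of the four carbons with poor overlap. On those arguments a very high barrier was expected. The forecaster expected the product to lie below the reactants by a limited amount, and it reasoned that such a combination should place the transition state in the middle. The forming C5-C3 and the breaking C9-C3 were both expected to be stretched, and the forecaster thought the breaking one should be the shorter of the two since it is short in the reactant.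

Now the geometry of the saddle point. The calculation gives 2.25 Å for C5-C3 and 1.65 Å for C1-C9 and 1.81 Å for C9-C3 at the transition state. A word on definitions is needed here: charges are IAO charges and bond orders are Wiberg bond orders in the IAO basis, at B3LYP-D3(BJ)/def2-SVP on the data set's geometries. On how far each has come: C5-C3 stands at 23% of its change in bond order at the transition state, and C1-C9 stands at 73% of its change in bond order. For the breaking bond, C9-C3 stands at 41% of its change in bond order. Over the three bonds, the three forming and breaking bonds have made 46% of their change in bond order on average. The calculation also gives a bond order of 1.17 for C5-C1 and a synchronicity of 0.70 at the transition state. Among the charges, the calculation finds C9 with a charge of 0.18 e at the transition state and C1 with a charge of -0.30 e.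

Now the energies, for which a convention applies: unless something else is named, an energy here is an electronic energy at B3LYP-D3/TZVP in the gas phase, and a barrier is counted from the separate reactants, each as the data set optimised it on its own. The energies are the RGD1 data set's own, at B3LYP-D3/TZVP; the set assigned the saddle point to this reaction with a trained classifier and reports no path followed from it at a DFT level; bond orders and charges are ours, at B3LYP-D3(BJ)/def2-SVP on the data set's geometries. For the forward step the calculation gives a barrier of 50.7 kcal/mol in electronic energy at B3LYP-D3/TZVP in the gas phase (above the separate reactants, each as the data set optimised it on its own). Between the two sides it gives a reaction energy of -26.8 kcal/mol in electronic energy at B3LYP-D3/TZVP in the gas phase (between the molecules of the two sides, each as the data set optimised it on its own). For the way back it gives a reverse barrier of 77.5 kcal/mol in electronic energy at B3LYP-D3/TZVP in the gas phase (above the product as the data set optimised it on its own).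

The verdicts come item by item. On the barrier: the blind forecast of 65.0 kcal/mol for the barrier in electronic energy at B3LYP-D3/TZVP in the gas phase (above the separate reactants, each as the data set optimised it on its own) came out 14.3 kcal/mol too high. On the forming bond: the blind forecast of 2.20 Å for C5-C3 at the transition state came out 0.05 Å too short, which counts as a hit. On the breaking bond: the forecast of 2.10 Å for C9-C3 came out 0.29 Å too long. On the position of the saddle point: the blind forecast that the transition state would be central holds: this is a central transition state.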